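`C[N:1]=[C:4]=[N:6]c1ccoc1.C[C:3](=[O:7])[OH:5]`

The central carbon C4 of the carbodiimide stands between two nitrogens and bears no hydrogen. N1, doubly bonded to C4, carries a methyl group. N6, also doubly bonded to C4, carries a furan ring, joined through a carbon one atom removed from the ring oxygen. That ring has five atoms. In the acetic acid partner, the carbon C3 bears a methyl group, the carbonyl oxygen O7 and the hydroxyl oxygen O5, and O5 holds the hydrogen H5. The reaction as drawn is `C[N:1]=[C:4]=[N:6]c1ccoc1.C[C:3](=[O:7])[OH:5]>>C/[N:1]=[C:4](/[NH:6]c1ccoc1)[O:7][C:3](C)=[O:5]`. As drawn, from left to right, this step is an addition of a carboxylic acid to a carbodiimide over a ring of six, giving the O-acylisourea. Two bonds form, N6-H5 and C4-O7, and O5-H5 breaks. In the drawn product, N6-C4 drops to a single bond, O7-C3 drops to a single bond and C3-O5 rises to a double bond, so the two oxygens of the acid exchange their roles.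

How high does the saddle point of this step stand above the two separated molecules? And how far does that number move when the kind of energy, the level of theory or the medium is changed? The level is ωB97M-V/def2-TZVP//B3LYP-D3(BJ)/def2-SVP in the gas phase and the energies are given in electronic energy, unless something else is named; a barrier is counted from the separated molecules. The saddle point of the step carries an 8.3 kcal/mol barrier in electronic energy above the separated molecules at ωB97M-V/def2-TZVP//B3LYP-D3(BJ)/def2-SVP in the gas phase.

The same saddle point has other barriers, one for each kind of energy. Zero-point energy brings a 6.8 kcal/mol barrier in electronic energy with zero-point energy above the separated molecules at ωB97M-V/def2-TZVP//B3LYP-D3(BJ)/def2-SVP in the gas phase. Enthalpy gives a 6.5 kcal/mol barrier in enthalpy above the separated molecules at ωB97M-V/def2-TZVP//B3LYP-D3(BJ)/def2-SVP in the gas phase. Free energy then shows an 18.3 kcal/mol barrier in free energy (harmonic, 1 atm) above the separated molecules at ωB97M-V/def2-TZVP//B3LYP-D3(BJ)/def2-SVP in the gas phase. The treatment of low modes after Grimme gives each vibration an entropy between that of a harmonic oscillator and that of a free rotor, closer to the rotor the softer the vibration, while zero-point energy and enthalpy stay harmonic. With that treatment the step has a 19.4 kcal/mol barrier in free energy (low modes after Grimme, 1 atm) above the separated molecules at ωB97M-V/def2-TZVP//B3LYP-D3(BJ)/def2-SVP in the gas phase. The standard state remains, and it can be changed under each treatment of the vibrations. For the harmonic free energy, the other standard state leads to a 16.5 kcal/mol barrier in free energy (harmonic, 1 M) above the separated molecules at ωB97M-V/def2-TZVP//B3LYP-D3(BJ)/def2-SVP in the gas phase. For the low-mode treatment, it leads to a 17.5 kcal/mol barrier in free energy (low modes after Grimme, 1 M) above the separated molecules at ωB97M-V/def2-TZVP//B3LYP-D3(BJ)/def2-SVP in the gas phase.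

Next the geometries stay as they were, while the method for the energy changes. On the geometries optimised at B3LYP-D3(BJ)/def2-SVP, the saddle point's and those of the minima on both sides, the barrier in electronic energy above the separated molecules in the gas phase comes to 2.3 kcal/mol at B3LYP-D3(BJ)/def2-SVP, 7.8 kcal/mol at B3LYP-D3(BJ)/def2-TZVP, 9.1 kcal/mol at M06-2X/6-311+G(d,p) and 8.3 kcal/mol at ωB97M-V/def2-TZVP. Against the level of the geometries themselves, going from B3LYP-D3(BJ)/def2-SVP to B3LYP-D3(BJ)/def2-TZVP//B3LYP-D3(BJ)/def2-SVP, in electronic energy in the gas phase, raises the barrier, counted from the separated molecules, by 5.5 kcal/mol. Likewise, going from B3LYP-D3(BJ)/def2-SVP to M06-2X/6-311+G(d,p)//B3LYP-D3(BJ)/def2-SVP, in electronic energy in the gas phase, raises the barrier, counted from the separated molecules, by 6.8 kcal/mol.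

Two solvents, each under two continuum models, come last. Going from the gas phase to a conductor-like polarizable continuum model of acetonitrile at B3LYP-D3(BJ)/def2-SVP, in electronic energy, raises the barrier, counted from the separated molecules, by 4.6 kcal/mol, and going from the gas phase to the SMD (solvation model based on density) continuum model of acetonitrile at B3LYP-D3(BJ)/def2-SVP, in electronic energy, raises the barrier, counted from the separated molecules, by 5.4 kcal/mol. For the second solvent, going from the gas phase to a conductor-like polarizable continuum model of toluene at B3LYP-D3(BJ)/def2-SVP, in electronic energy, raises the barrier, counted from the separated molecules, by 2.6 kcal/mol, and going from the gas phase to the SMD (solvation model based on density) continuum model of toluene at B3LYP-D3(BJ)/def2-SVP, in electronic energy, raises the barrier, counted from the separated molecules, by 3.6 kcal/mol.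

The step has a reaction energy in electronic energy between the minima at the two ends of the path at ωB97M-V/def2-TZVP//B3LYP-D3(BJ)/def2-SVP in the gas phase that comes to -5.5 kcal/mol. The path shows a reaction energy in electronic energy between the minima at the two ends of the path at B3LYP-D3(BJ)/def2-SVP in the gas phase that comes to -5.1 kcal/mol.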